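Exam question: for `C(O[C@@:6]([O-:9])(C1=C(CS[C@@H]2[C@H](NC(Cc3csc(N)n3)=O)C(N12)=O)OC)[NH2+:3]CCC)C(F)(F)F.[c:7]1(=[O:2])cccc[nH:1]1>>C(CC)[NH:3][C@:6]([OH:9])(C1=C(OC)CS[C@H]2N1C(=O)[C@H]2NC(=O)Cc1csc(N)n1)OCC(F)(F)F.c1c[c:7]([n:1]cc1)[OH:2]`, how high is the barrier, and what do the bonds to H3 and H1 look like at the saddle point?

At first sight of the structures the forecaster thought of the pyridone as a shuttle working at two sites at once: N1 would give H1 to O9, while O2 would take H3 from N3. In kind, the step is a proton relay through 2-pyridone that turns a zwitterionic tetrahedral adduct into the neutral form. The drawn reactant has C6 bonded to N3, which bears the positive charge, and to O9, which bears the negative one. The pyridone has H1 on N1 and a double bond from C7 to O2. In the products O9 bears the former H1, O2 bears the former H3, and both partners are neutral. So O9-H1 and H3-O2 form, and N3-H3 and N1-H1 break.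

The forecaster reasoned that the reactants would lie very high in energy in the gas phase, since a bare negative oxygen would stand next to a positive nitrogen on one carbon. It thought the trifluoroethoxy group would temper the charge on O9 only slightly. It judged O9 to be a far stronger base than deprotonated N1, at least once the charges could cancel. The forecaster expected the loss of charge to make the step strongly downhill, even while mistakenly taking the hydroxypyridine form to be slightly less favourable than the pyridone (isolated in the gas phase, hydroxypyridine is slightly the more stable). It expected a shallow well for the reactants and a saddle point close to them. The forecaster argued that zero-point and thermal corrections should shrink the barrier further, since the stretching modes of the moving protons would be lost at the transition state.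

For the distances the forecaster reasoned that H1 would move first, since O9 would pull hardest and N1-H1 would be stretched in the reactants. It expected H3 to move after H1, drawn by a negative charge growing on O2 as the ring came to look like a deprotonated pyridone. It expected H3 to stay closer to N3 at the transition state, with N3-H3 stretched. The forecaster expected H3-O2 to be short at that point but longer than N3-H3.

The neural network potential OrbMol v2 supplied geometries and energies. The zero is the path's first minimum, with gas-phase free energy (low modes after Grimme, 1 atm and 298 K); at the reactant end the molecules form one complex. For the step as a whole the computation shows a reaction energy of -2.3 kcal/mol, from the first minimum to the last, where the products lie together as one complex. This step has a barrier of 2.2 kcal/mol. The blind forecast of 3.0 kcal/mol for the barrier proved 0.8 kcal/mol too high. Just one starting conformer and arrangement of the partners was followed.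

Now the bonds. Wiberg bond orders stem from GFN2-xTB. Turn to H1. The computed structures have N1-H1 of length 1.05 Å at the start of the path and an N1-H1 distance of 1.35 Å at the transition state. On the oxygen side of H1 stand an O9-H1 distance of 1.15 Å at the saddle and an O9-H1 distance of 0.99 Å in the path's last minimum. These two bonds carry N1-H1 with a bond order of 0.36 in the transition state and O9-H1 with a bond order of 0.51. The two carbon-oxygen bonds show C6-O9 with a bond order of 1.12 and O2-C7 with a bond order of 1.34.

Turn to H3. Its two bonds carry N3-H3 with a bond order of 0.62 and H3-O2 with a bond order of 0.27. The nitrogen side has N3-H3 measuring 1.05 Å at the reactant end of the path and an N3-H3 distance of 1.14 Å at the saddle point. The forecast of 1.17 Å for N3-H3 turned out 0.03 Å too long. N1-H1 at the saddle, 1.35 Å, is longer than N3-H3, 1.14 Å. The product structure has H3-O2 of length 1.00 Å at the end of the path. O9-H1 in the transition structure, 1.15 Å, is shorter than H3-O2, 1.39 Å. The blind forecast of 1.38 Å for H3-O2 at the saddle point was 0.01 Å too short. The potential was fitted to ωB97M-V with def2-TZVPD. The energy of the saddle point was lowered by three tenths of a kcal/mol, a correction fitted to DFT on steps of this kind.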